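Look at the step as drawn, and read it for the groups on and next to its reacting atoms: `Fc1c(F)c(F)c(/[N:8]=[CH:9]/[C:6]2=[C:1]([CH3:2])CCC2)c(F)c1F>>Fc1c(F)c(F)c([NH:8]/[CH:9]=[C:6]2/CCC[C:1]2=[CH2:2])c(F)c1F`. What sits on N8? A pentafluorophenyl ring, and both ring carbons flanking the point of attachment bear fluorine. What sits on C9? One hydrogen. And on C1? A methyl group, C2, with H2 as one of its three hydrogens. C1 and C6 are both members of a carbocycle, and C6 is the atom that carries C9.

As drawn, from left to right, this step is a [1,5] sigmatropic shift of hydrogen from a methyl group, cis to the imine carbon and facing the lone pair of nitrogen, to the nitrogen of a 1-azadiene, giving a dienamine.

You have one molecule on the left, and its carbocycle has five ring atoms, with one double bond among them. Beyond the fluorinated ring, this molecule has two double bonds, C1-C6 and C9-N8, joined through the C6-C9 bond. Which bond is new on the right? H2-N8 forms. Which is gone? H2-C2 breaks. And the atoms between them? C2-C1 rises to a double bond, C1-C6 drops to a single bond, C6-C9 rises to a double bond, and C9-N8 drops to a single bond. On the right you again have one molecule. N8 now carries the former H2 along with C9 and the fluorinated ring, and C2 is a methylene end on C1, with two hydrogens. What of the new carbon-carbon double bonds? Each has one end in the carbocycle, at C1 and at C6, and the other end outside it, at C2 and at C9.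

A single level serves throughout, B3LYP-D3(BJ)/def2-SVP in the gas phase, for geometries and harmonic frequencies too; each reaction energy is the difference between the reactant and the product, each at its lowest located minimum: what the product side has, less what the reactant side has; the class is one in which one molecule becomes another. For this step the calculation gives a reaction energy of 3.4 kcal/mol in electronic energy and of 4.5 kcal/mol with zero-point energy: its correction is +1.1 kcal/mol. Every vibration keeps some energy even at absolute zero, its zero-point energy; the number of molecules stays the same, so no free motion is traded for vibration: the correction comes from vibrations that have grown stiffer or softer. Over all 14,077 computed steps in which one molecule becomes another, whatever their class, none larger than 26 non-hydrogen atoms, the correction has a median of 0.0 kcal/mol, and four in five lie between -0.9 kcal/mol and +1.8 kcal/mol; where no class is known, nothing is added to the electronic reaction energy; keep a margin of 1.8 kcal/mol. Within the class, over 71 counted steps, the correction has its median at +0.9 kcal/mol; +0.8 kcal/mol to +1.2 kcal/mol holds four of five; this step lies inside that range. With the class known, add 0.9 kcal/mol to a further step's electronic reaction energy to get the one with zero-point energy, with a margin of 0.3 kcal/mol (how far that range reaches from its median); both margins are on the correction between the two kinds of energy, neither on the level's own error. Worked on this step, the rule by the count of molecules keeps 3.4 kcal/mol; computed: 4.5 kcal/mol; 1.1 kcal/mol apart, inside the count's margin of 1.8 kcal/mol. By the class's rule the estimate is 3.4 kcal/mol plus 0.9 kcal/mol, or 4.3 kcal/mol: a gap of 0.2 kcal/mol to the computed 4.5 kcal/mol, inside that rule's margin of 0.3 kcal/mol; here the class's rule comes nearer.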